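`C/[CH:1]=[CH:5]/[CH:8]=[CH:9]/Cl.Clc1ccccc1[CH:2]=[O:6]`

The question is what exchanging the 2-chlorophenyl group on C2 for a difluoromethyl group does to the barrier and the transition state of this ring closure.

The reaction as drawn is `C/[CH:1]=[CH:5]/[CH:8]=[CH:9]/Cl.Clc1ccccc1[CH:2]=[O:6]>>C[C@@H:1]1[CH:5]=[CH:8][C@H:9](Cl)[C@H:2](c2ccccc2Cl)[O:6]1`. The diene `C/[CH:1]=[CH:5]/[CH:8]=[CH:9]/Cl` carries a methyl group on C1 and a chlorine on C9. The aldehyde `[O:6]=[CH:2]c1ccccc1Cl` carries the 2-chlorophenyl group on its carbonyl carbon C2, and the other member uses the aldehyde `[O:6]=[CH:2]C(F)F`, with the difluoromethyl group on that same atom. The varied group therefore sits directly on a reacting atom. C9-C2 and C1-O6 form and close a ring of six atoms. In the same step C8-C5 rises to a double bond, while C9-C8, C5-C1 and C2-O6 drop to single bonds.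

The forecaster reasoned that the difluoromethyl group would pull electron density from C2 through the sigma framework alone. The forecaster expected the carbonyl to become strongly electrophilic. The forecaster expected the 2-chlorophenyl ring to stabilise its aldehyde by conjugation with the carbonyl, and it expected part of that conjugation to be sacrificed as C2 pyramidalized. The forecaster concluded that the difluoromethyl member would have the lower barrier, and it also guessed the size of the gap.

The setting, unless another is named: electronic energy, ωB97M-V/def2-TZVP//B3LYP-D3(BJ)/def2-SVP, the gas phase, with a barrier measured from the separated molecules. The blind forecast that the difluoromethyl member would have the lower barrier holds: the barrier in electronic energy above the separated molecules at ωB97M-V/def2-TZVP//B3LYP-D3(BJ)/def2-SVP in the gas phase for the 2-chlorophenyl member, 22.4 kcal/mol, is higher than that for the difluoromethyl member, 19.2 kcal/mol. As for the size of the gap, the blind forecast of 4.0 kcal/mol for the gap by which the difluoromethyl member would lie below the other, both barriers taken in electronic energy above the separated molecules at ωB97M-V/def2-TZVP//B3LYP-D3(BJ)/def2-SVP in the gas phase, came out 0.8 kcal/mol too large, which counts as a hit. Set side by side, the barrier in electronic energy above the separated molecules at ωB97M-V/def2-TZVP//B3LYP-D3(BJ)/def2-SVP in the gas phase of the 2-chlorophenyl member lies 3.2 kcal/mol above that of the difluoromethyl member. For comparison, the barrier in electronic energy above the separated molecules at B3LYP-D3(BJ)/def2-SVP in the gas phase for the difluoromethyl member, 12.7 kcal/mol, is lower than that for the 2-chlorophenyl member, 16.9 kcal/mol.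

Now the transition states. Bond orders are Wiberg bond orders in the IAO basis, at B3LYP-D3(BJ)/def2-SVP. For the bond at the varied carbon, the two members are about the same in the mean share of their change in bond order that the two forming bonds have made and the share of its change in bond order that C9-C2 has made, all at the transition state. Next comes the bond at the carbonyl oxygen: the share of its change in bond order that C1-O6 has made at the transition state of the 2-chlorophenyl member, 45%, is larger than that at the transition state of the difluoromethyl member, 32%. C1-O6 and C9-C2 are about equally far along at the transition state of the 2-chlorophenyl member. How evenly the forming bonds change is a further question, and here the synchronicity at the transition state of the 2-chlorophenyl member, 0.98, is larger than that at the transition state of the difluoromethyl member, 0.79. Along the path, the transition state is central in both members.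

The step ends in the rings `C[C@@H]1C=C[C@H](Cl)[C@H](c2ccccc2Cl)O1` and `C[C@@H]1C=C[C@H](Cl)[C@H](C(F)F)O1`. For these end points, the reaction energy in electronic energy between the separate, relaxed molecules of the two sides at ωB97M-V/def2-TZVP//B3LYP-D3(BJ)/def2-SVP in the gas phase for the 2-chlorophenyl member, -27.8 kcal/mol, is higher than that for the difluoromethyl member, -34.5 kcal/mol.

Does the share of change made by C1-O6 go along with the barrier here?

In this pair the lower barrier in electronic energy above the separated molecules at ωB97M-V/def2-TZVP//B3LYP-D3(BJ)/def2-SVP in the gas phase goes with the smaller share of its change in bond order that C1-O6 has made at the transition state.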